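Let us start with what the forecaster had in front of it: the structures, the bonds that change, the level and the medium. It saw no number from the calculation, so everything it wrote had to come from the drawing. We put the same drawing on the board: `C[Si](C)(C)/[C:8]([C:4](C)=[O:3])=[C:6](\C)[CH3:7]>>C[Si](C)(C)/[C:8](=[C:4](\C)[OH:3])[C:6](C)=[CH2:7]`

As drawn, from left to right, this step is a [1,5] sigmatropic shift of hydrogen from a methyl group, cis to the carbonyl group, to the oxygen of an enone or enal, giving a dienol.

Let us read the left side atom by atom. C8 carries the trimethylsilyl group and the acetyl group, whose carbonyl carbon is C4 and whose oxygen is O3. C8 is double-bonded to C6, and C6 bears two methyl groups, one of which is C7. C7 carries H7. On the right side, C7 is a methylene end, C8 is double-bonded to C4, and O3 carries the former H7 as a hydroxyl group. Reading across, H7-C7 breaks and H7-O3 forms. C7-C6 rises to a double bond, and so does C8-C4. C6-C8 drops to a single bond, and so does C4-O3.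

Now let us follow the forecaster's reasoning. The forecaster reasoned that the hydrogen must bridge two atoms far apart in the reactant, and that this would be costly. It argued that the trimethylsilyl group would twist the acetyl group out of conjugation and raise the reactant somewhat. That twist should make the cyclic geometry a bit easier to reach. The forecaster inferred a figure for the barrier from these points. It reasoned that turning a ketone into an enol is uphill, so the product should lie above the reactant. The transition state should then be shifted toward the product side and count as late. It expected the breaking carbon-hydrogen bond to be already long and the forming oxygen-hydrogen bond to be fairly short, and it put a figure on each.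

With that on the board, we can turn to the calculation, and we fix one convention for the energies: the setting, unless another is named: electronic energy, ωB97M-V/def2-TZVP//B3LYP-D3(BJ)/def2-SVP, the gas phase, with a barrier measured from the reactant at its lowest located minimum.

For the climb itself, the calculation gives a barrier that comes to 30.4 kcal/mol above the reactant at its lowest located minimum, in electronic energy at ωB97M-V/def2-TZVP//B3LYP-D3(BJ)/def2-SVP in the gas phase. The blind forecast of 38.0 kcal/mol for the barrier in electronic energy above the reactant at its lowest located minimum at ωB97M-V/def2-TZVP//B3LYP-D3(BJ)/def2-SVP in the gas phase was 7.6 kcal/mol too high.

Across the whole step we then have a reaction energy of 7.5 kcal/mol between the reactant and the product, each at its lowest located minimum, in electronic energy at ωB97M-V/def2-TZVP//B3LYP-D3(BJ)/def2-SVP in the gas phase. The path runs in one stage.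

Let us look at the migrating hydrogen, beginning on the carbon side, with an H7-C7 distance of 1.10 Å at the reactant end of the path and an H7-C7 distance of 1.36 Å at the transition state. The forecast of 1.40 Å for H7-C7 was 0.04 Å too long, which counts as a hit.

The oxygen side has an H7-O3 distance of 0.97 Å at the product end of the path and an H7-O3 distance of 1.25 Å at the transition state. The forecast of 1.20 Å for H7-O3 was 0.05 Å too short, which counts as a hit.

To ask how far each bond has come, we need a measure: by bond order is meant the Wiberg bond order in the IAO basis, by charge the IAO charge, at B3LYP-D3(BJ)/def2-SVP. The two bonds to the hydrogen show an H7-O3 bond order of 0.41 at the transition state and an H7-C7 bond order of 0.45. H7-O3 has covered 50% of the way to its product bond order, and H7-C7 has covered 55% of the way to its product bond order.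

Around the rest of the framework, the carbon-carbon bonds come out with a C7-C6 bond order of 1.36, a C8-C4 bond order of 1.35 and a C6-C8 bond order of 1.34. The carbonyl bond stands at a C4-O3 bond order of 1.42.

What about the charges on the atoms that exchange the hydrogen? We write each beside its starting value. The hydrogen has H7 with a charge of 0.13 e at the reactant end of the path, then H7 with a charge of 0.27 e at the transition state. For the carbon we note C7 with a charge of -0.39 e at the reactant end of the path, then C7 with a charge of -0.46 e at the transition state. For the oxygen we note O3 with a charge of -0.41 e at the reactant end of the path, then O3 with a charge of -0.44 e at the transition state.

Now we can step back to the two bonds that form and break. The two forming and breaking bonds have made 52% of their change in bond order on average, with a synchronicity of 0.95 at the transition state.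

On the position of the saddle point along the path: the blind forecast that the transition state would be late does not hold: this is a central transition state.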